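In `CC(C)C1(C)CC[C:9](=[O+:1][O-:7])CC1>>CC(C)C1(C)CC[C:9]2(CC1)[O:1][O:7]2`, C9-O7 has to form and C9-O1 drops to a single bond. Nothing is drawn as breaking; the two oxygens stay joined on both sides. The step drawn here, read from left to right, is a closure of a carbonyl oxide to a dioxirane.

Next, what surrounds the reacting carbon. The starting material is built on a six-membered carbon ring. The ring carbon across from C9 carries a methyl group and an isopropyl group, and C9 has two ring methylene groups beside it, so the oxygen chain is the only substituent on that carbon. The product keeps the carbon ring and adds a three-membered ring of one carbon and two oxygens, sharing one atom with the six-membered ring.

As drawn, O1 carries the plus charge and O7 the minus charge, and O7 has to bond to C9. That leaves some plain questions. How far has the new bond got at the transition state? What is left of the double bond to O1? Does charge shift between the two atoms that are joining? Then, what does the step cost, and where does it end?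

For the bonds, by bond order is meant the Wiberg bond order in the IAO basis, by charge the IAO charge, at B3LYP-D3(BJ)/def2-SVP. The saddle point has C9-O7 measuring 2.03 Å at the transition state and C9-O7 with a bond order of 0.32. The product has C9-O7 measuring 1.40 Å at the product end of the path. The old double bond shows C9-O1 with a bond order of 1.35 at the transition state. C9-O7 has made 4% of its change in bond order. The saddle point is early. The path runs in one stage.

Now the charges on the two joining atoms. The starting molecule carries a charge of -0.47 e on O7 at the reactant end of the path and a charge of 0.30 e on C9. The saddle point carries a charge of -0.45 e on O7 at the transition state and a charge of 0.43 e on C9.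

What does the step cost? Unless something else is named, barriers are counted from the reactant at its lowest located minimum and given in electronic energy, in the gas phase, at ωB97M-V/def2-TZVP//B3LYP-D3(BJ)/def2-SVP. For this step the calculation arrives at a barrier that comes to 20.8 kcal/mol in electronic energy above the reactant at its lowest located minimum at ωB97M-V/def2-TZVP//B3LYP-D3(BJ)/def2-SVP in the gas phase. Does a surrounding solvent change the barrier? Going from the gas phase to the SMD (solvation model based on density) continuum model of acetonitrile at B3LYP-D3(BJ)/def2-SVP, in electronic energy, moves the barrier, counted from the reactant at its lowest located minimum, by 0.3 kcal/mol: the two values count as about the same. And where does the step end? The product stands at a reaction energy of -25.2 kcal/mol in electronic energy between the reactant and the product, each at its lowest located minimum at ωB97M-V/def2-TZVP//B3LYP-D3(BJ)/def2-SVP in the gas phase.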